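In `COC[C:8]([N-:5][N+:3]#[C:2]C)=[C:9](C)[CH3:7]>>COC/[C:8](=[N:5]/[N:3]=[CH:2]/C)[C:9](C)=[CH2:7]` the bonds to be made and broken are H7-C2, which forms, and H7-C7, which breaks. As drawn, from left to right, this step is a [1,6] shift of hydrogen from a methyl group, cis to the dipole on the far carbon of the vinyl group, to the nitrile carbon of an N-vinyl nitrile imine, giving an azine. This shift is one of two rival steps of this nitrile imine, and this calculation does not show it to beat the other, ring closure to a 4H-pyrazole. The reactant is an open-chain nitrile imine. N5 carries the negative charge and N3 the positive one, and N3 is triple-bonded to C2, which bears a methyl group. N5 is attached to C8, one end of the carbon-carbon double bond C9-C8. C8 also bears a methoxymethyl group. C9 bears two methyl groups; one of them is C7, and H7 is one of its three hydrogens. The path of H7 from C7 to C2 spans the chain C7, C9, C8, N5, N3, C2. In the azine, C2 bears the former H7 and its methyl group, and N3-C2 is a double bond where the reactant has a triple bond. C8-N5 rises to a double bond, C9-C8 drops to a single bond, and C7-C9 rises to a double bond, which makes C7 a methylene end on C9. Neither nitrogen carries a formal charge in the product. Counted from the reactant at its lowest located minimum: electronic energies, gas phase, geometries from B3LYP-D3(BJ)/def2-SVP throughout. This step's barrier reads 26.4 kcal/mol at M06-2X/def2-TZVP and 24.6 kcal/mol at ωB97M-V/def2-TZVP, a move by -1.8 kcal/mol. In its class 99 steps are computed alike, median move -1.9 kcal/mol; the middle eight tenths reach from -3.8 kcal/mol to -1.4 kcal/mol: this step lies inside that span. The ωB97M-V/def2-TZVP barrier of a next step computed alike is estimated from its M06-2X/def2-TZVP barrier by adding the class's median, and 1.9 kcal/mol is the allowance: in eight of ten cases or more a counted step stayed within the allowance. Left as they are, this step's two barriers are 1.8 kcal/mol apart; after the median is added the sum, 24.5 kcal/mol, stands 0.1 kcal/mol away, within the allowance. This step belongs to the 99 steps counted.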